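The groups at the reacting atoms can be read from the reaction as drawn: `CC(C)(c1ccccc1Cl)[CH:1]=[O+:2][BH3-:6]>>CC(C)(c1ccccc1Cl)[CH2:1][O:2][BH2:6]`. C1 carries one hydrogen and is bonded to a saturated quaternary carbon, which bears two methyl groups and a benzene ring. The ring has a chlorine atom on the carbon ortho to its point of attachment. C1 is joined by a double bond to O2, which is drawn with a formal positive charge. O2 is bonded in turn to B6, which has a formal negative charge and three hydrogens, one of them H6. The reactant is the adduct of borane with an aldehyde, joined through the bond between O2 and B6. In the reaction H6 moves from boron to carbon: the B6-H6 bond breaks and the H6-C1 bond forms. The C1-O2 bond drops to a single bond. The product is a neutral alkoxyborane with no formal charges, in which C1 now bears two hydrogens, the former H6 among them, and B6 bears two.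

The numbers of 44 reactions of our own computing, each, as drawn, a hydride shift from boron to carbon in the Lewis adduct of a borane and a carbonyl compound, stand together on a card (a summary in numbers, counted over reactions of one class) of this reaction's class; without exception they start from the adduct of formaldehyde, an aldehyde whose formyl group stands on a saturated carbon, methyl glyoxylate, or a ketone, and borane or dimethylborane, and have their barrier counted from that adduct, not from the free reactants. A barrier counts from the minimum at the reactant end of the path; all energies are electronic, at ωB97M-V/def2-TZVP//B3LYP-D3(BJ)/def2-SVP in the gas phase. The card's barriers: median 13.2 kcal/mol; eight in ten from 11.0 kcal/mol to 14.8 kcal/mol. With each member left out in turn, the median of the others misses its barrier by 1.1 kcal/mol on the mean and comes within two kcal/mol for 82% of them. The other members' median gives this reaction 13.2 kcal/mol. Computed, this reaction's barrier comes to 14.9 kcal/mol. Against the card's middle eight tenths this barrier lies at the span's upper edge, within 0.1 kcal/mol of that end. The estimate is 1.7 kcal/mol too low; this miss is larger than the card's mean error, 1.1 kcal/mol. At the saddle point, H6-C1 spans 1.95 Å to 2.12 Å over the card's middle eight tenths, is estimated at 2.06 Å and calculated at 1.97 Å; B6-H6 spans 1.24 Å to 1.26 Å over the card's middle eight tenths, is estimated at 1.24 Å and calculated at 1.26 Å.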